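`Br[c:3]1o[cH:9][cH:4][cH:2]1.FC[CH:6]=[O:5]`

Both reactions start from the same brominated furan, `Br[c:3]1[cH:2][cH:4][cH:9]o1`, in which C3 carries the bromine and C9 is the other ring carbon bonded to the ring oxygen. The partner in each case is an aldehyde, with C6 and O5 as its carbonyl atoms. In the fluoro member, `[O:5]=[CH:6]CF`, the carbon next to C6 carries a fluorine. In the 2-furyl member, `O=CCc1ccco1`, that same carbon carries a 2-furyl ring. The reaction as drawn for the fluoro member is `Br[c:3]1o[cH:9][cH:4][cH:2]1.FC[CH:6]=[O:5]>>FC[C@H:6]1[C@@:3]2(Br)O[C@H:9]([CH:4]=[CH:2]2)[O:5]1`, and the 2-furyl member differs from it in that one group alone. Two bonds form, C3-C6 and C9-O5. The varied group therefore stands one carbon away from C6, an atom that gains a bond, and it is attached to neither C3 nor C9.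

The forecaster pictured electrons flowing from the bromofuran into the carbonyl. It reasoned that the barrier would depend on how low the carbonyl acceptor orbital lies. The forecaster expected the fluorine to draw density away from the carbonyl and to make C6 more electrophilic. The furylmethyl group should give little such activation. The forecaster concluded that the fluoro member would have the lower barrier; it reasoned that this inductive effect would open a clear gap.

The level is ωB97M-V/def2-TZVP//B3LYP-D3(BJ)/def2-SVP in the gas phase, the energies are given in electronic energy and a barrier is counted from the separated molecules, unless something else is named. The members are compared by their exo transition states, and the endo ones are left out. The blind forecast that the fluoro member would have the lower barrier holds: the barrier in electronic energy above the separated molecules at ωB97M-V/def2-TZVP//B3LYP-D3(BJ)/def2-SVP in the gas phase for the 2-furyl member, 24.4 kcal/mol, is higher than that for the fluoro member, 23.2 kcal/mol. Set side by side, the barrier in electronic energy above the separated molecules at ωB97M-V/def2-TZVP//B3LYP-D3(BJ)/def2-SVP in the gas phase of the fluoro member lies 1.2 kcal/mol below that of the 2-furyl member. For the size of that gap, the blind forecast of 2.0 kcal/mol for the gap by which the fluoro member would lie below the other, both barriers taken in electronic energy above the separated molecules at ωB97M-V/def2-TZVP//B3LYP-D3(BJ)/def2-SVP in the gas phase, came out 0.8 kcal/mol too large, which counts as a hit.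

At the transition state of each member, the bond to ask about is C3-C6, at the carbon beside the varied group. The other forming bond, C9-O5, comes next, at the opposite end of the aldehyde. Bond orders are Wiberg bond orders in the IAO basis, at B3LYP-D3(BJ)/def2-SVP. Across these two bonds, the two members are about the same in the C3-C6 distance, the C9-O5 distance, the share of its change in bond order that C3-C6 has made and the share of its change in bond order that C9-O5 has made, all at the transition state. As for the position of the saddle point along the path, the transition state is central in both members.

The drawn products are `FC[C@@H:6]1[O:5][C@H:9]2[CH:4]=[CH:2][C@:3]1(Br)O2` for the fluoro member and `Br[C@:3]12[CH:2]=[CH:4][C@H:9]([O:5][C@H:6]1Cc1ccco1)O2` for the 2-furyl member, each with the bromine still on C3. For the two ends of the step, the reaction energy in electronic energy between the separate, relaxed molecules of the two sides at ωB97M-V/def2-TZVP//B3LYP-D3(BJ)/def2-SVP in the gas phase for the 2-furyl member, -2.2 kcal/mol, and that for the fluoro member, -2.6 kcal/mol, are about the same. In the energies at the level of the geometries, the barrier in electronic energy above the separated molecules at B3LYP-D3(BJ)/def2-SVP in the gas phase for the fluoro member, 20.9 kcal/mol, is lower than that for the 2-furyl member, 23.5 kcal/mol.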